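`C[C:6](C)([CH:5]=O)[C:7](=O)[CH3:2]`

Notes for later. The ring of atoms in which the bonds change is C2, C5, C6 and C7, four atoms at the saddle point of this reaction: `C[C:6](C)([CH:5]=O)[C:7](=O)[CH3:2]>>C[C:6](C)=[C:7]=O.O=[CH:5][CH3:2]`. This step is classed by the bonds that change in it: a carbon-carbon bond forms, two carbon-carbon bonds break and a carbon-carbon single bond becomes a double bond; the other members are steps that start from one molecule, taken from two public data sets and computed anew, that share this pattern. The sorting looks at the changing bonds and at which of them share an atom, at nothing beyond in the molecule; the members hold up to 10 non-hydrogen atoms.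

The reactant `[CH3:2][C:7](=O)[C:6](C)(C)[CH:5]=O` is an open-chain keto aldehyde. C6 is the carbon between the two carbonyl groups: it bears two methyl groups, the aldehyde carbon C5 and the ketone carbon C7, and it has no hydrogen. C5 bears one hydrogen and a doubly bonded oxygen. C7 bears a doubly bonded oxygen and the methyl carbon C2, which has three hydrogens. In this one step C2-C7 breaks and C6-C5 breaks, C2-C5 forms, and C6-C7 rises to a double bond. One molecule gives two. One product, `C[C:6](C)=[C:7]=O`, is a ketene: C6 bears two methyl groups and a double bond to C7, and C7 has two double bonds, one to C6 and one to oxygen. The other product, `[CH3:2][CH:5]=O`, is acetaldehyde: C5 now bears the methyl carbon C2, along with a hydrogen and an oxygen.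

The two barriers told here count from the minimum at the reactant end of the path; in this class one molecule passes through the saddle point; all at B3LYP-D3(BJ)/def2-SVP in the gas phase, the geometries and harmonic frequencies too. No vibration is ever at rest; what all of them keep at absolute zero is the zero-point energy, and its change enters the barrier. In electronic energy the barrier is 80.6 kcal/mol, with zero-point energy 78.2 kcal/mol: this step's correction comes to -2.4 kcal/mol. Over 406 counted steps of the class: a median correction of -2.8 kcal/mol, -3.8 kcal/mol to -2.0 kcal/mol for four in five; this step's correction lies inside that range. A margin of 1.0 kcal/mol around the electronic barrier less 2.8 kcal/mol took in at least four in five of these steps: keep it for a further step. The rule's answer for this step is 77.8 kcal/mol, the calculated barrier 78.2 kcal/mol; they part by 0.4 kcal/mol: inside the margin.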